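The forecaster's first thought on seeing `[CH2:7]=[N+:2]=[N-:6]` beside `[CH2:3]=[C:8](C)C(C)=O` was of a ring closure. It reasoned that the two new bonds would be made in a single event. As drawn, C7-C3 forms and N6-C8 forms, and the product `CC(=O)[C@@]1(C)CCN=N1` holds a ring of five atoms with a nitrogen-nitrogen double bond.

How long would each new bond be at the saddle point? The forecaster argued that the acetyl group should pull density out of the alkene. It expected the carbon end of the dipole to reach for the unsubstituted methylene end of the alkene, since that contact should carry the main transfer of charge. It thought the nitrogen end would be the weaker nucleophile, and it expected the fully substituted carbon with its methyl and acetyl groups to keep the nitrogen at a greater distance. The carbon-carbon contact should therefore be the shorter of the two.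

Where on the path would the saddle point sit? The forecaster reasoned that two sigma bonds are bought for two pi bonds, so that much energy should be released. It expected an early transition state, with both distances still long.

How high would the climb be? The forecaster pictured a weakly bound complex as the starting point, and it expected a moderate electronic barrier from there. It thought the methyl group would add something to that barrier.

Now to the names used from here on: partner A is `[CH2:7]=[N+:2]=[N-:6]`, which bears N2, N6 and C7, and partner B is `[CH2:3]=[C:8](C)C(C)=O`, which bears C3 and C8. The reacting atoms form a ring of five atoms at the saddle point, with the acetyl carbonyl group s-cis to the reacting C3-C8 double bond, and the path runs in one stage.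

The carbon-carbon contact comes up as the opening question of geometry. The optimised saddle point has a C7-C3 distance of 2.16 Å at the transition state, against a C7-C3 distance of 1.53 Å at the product end of the path. On this length, the blind forecast of 2.20 Å for C7-C3 at the transition state is 0.04 Å longer than the calculated value and counts as a hit.

The nitrogen-carbon contact is the other question of geometry. Here the calculation finds an N6-C8 distance of 2.50 Å, and the ring ends with an N6-C8 distance of 1.52 Å at the product end of the path. The blind forecast of 2.55 Å for N6-C8 at the transition state is 0.05 Å longer than the calculated value and counts as a hit.

How far have the bonds come in electronic terms? A word on definitions: bond orders are Wiberg bond orders in the IAO basis and charges are IAO charges, at B3LYP-D3(BJ)/def2-SVP. By that count C7-C3 has made 39% of its change in bond order at the transition state, and N6-C8 has made 20% of its change in bond order. Put as one figure, on average the two forming bonds stand at 29% of their change in bond order. Inside the two partners the saddle point shows C3-C8 with a bond order of 1.52 and N2-N6 with a bond order of 2.33. As to the place of the saddle point on the path, the blind forecast that the transition state would be early holds: this is an early transition state.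

Which way does charge move between the two molecules? In the computed structure partner A has given up 0.16 e of charge at the transition state. The frontier orbitals can be set beside this: the gap from the HOMO of partner B to the LUMO of partner A at B3LYP-D3(BJ)/def2-SVP, 5.4 eV, is larger than the gap from the HOMO of partner A to the LUMO of partner B at B3LYP-D3(BJ)/def2-SVP, 4.6 eV.

What remains is the energy, and its convention has to be fixed: unless something else is named, an energy here is an electronic energy at ωB97M-V/def2-TZVP on geometries from B3LYP-D3(BJ)/def2-SVP in the gas phase, and a barrier is counted from the complex of the two partners. The ring closure comes with a reaction energy in electronic energy between the minima at the two ends of the path at ωB97M-V/def2-TZVP//B3LYP-D3(BJ)/def2-SVP in the gas phase that comes to -34.8 kcal/mol. Bending the two molecules into shape has its price, and the electronic distortion energy of partner A at B3LYP-D3(BJ)/def2-SVP in the gas phase, 14.3 kcal/mol, is larger than that of partner B, 7.7 kcal/mol. Against that cost stands an electronic interaction energy of -15.0 kcal/mol between the two distorted partners at the transition state at B3LYP-D3(BJ)/def2-SVP in the gas phase. The climb itself comes out as a 14.2 kcal/mol barrier in electronic energy above the complex of the two partners at ωB97M-V/def2-TZVP//B3LYP-D3(BJ)/def2-SVP in the gas phase. For the height, the blind forecast of 13.5 kcal/mol for the barrier in electronic energy above the complex of the two partners at ωB97M-V/def2-TZVP//B3LYP-D3(BJ)/def2-SVP in the gas phase lies 0.7 kcal/mol under the calculated value and counts as a hit.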